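Question: what changes in each of the two reactions drawn below, where are they alike and where are they different, and what does the calculation find for each?

`C[O:5][C@@H:7]1[C@@H]2CC[C@@H:6]21` is the starting structure of the first reaction, and `C/[N:12]=[C:3](\N)[C:1](C)(N)[NH:8]C` is the starting structure of the second reaction.

The molecule of the first reaction is a bicyclic ether. A three-membered carbon ring and a four-membered carbon ring share one bond, and two carbons belong to both rings. C6 is one of these two shared carbons. C7 is the bridge carbon: it is bonded to both shared carbons, to the hydrogen H7 and to the oxygen O5. O5 bears a methyl group on its other side, which gives C7 a methoxy group. The remaining two ring carbons are methylene groups. All ten hydrogens of this molecule sit on carbon.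

`C[O+:5]=[C-:7]C1CC[CH2:6]1` is the structure at the end. One bond forms and two break. C7-H7 breaks and C6-H7 forms: the hydrogen leaves the bridge carbon and ends on the neighbouring shared carbon. C7-C6 breaks, and the ring that held both atoms opens. O5-C7 rises to a double bond. The four-membered ring is kept; it now has three methylene groups, and its fourth carbon holds C7 as a side chain. C7 has two neighbours left, that ring carbon and O5, and bears no hydrogen. It is drawn with a negative formal charge and O5 with a positive one. New at the end are the double bond between oxygen and carbon, the pair of formal charges and a third methylene group; gone are the fused bridge and the hydrogen on C7. At the saddle point three of the four named atoms form a ring, and a bond that changes lies outside it.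

The molecule of the second reaction is an open chain with four nitrogens. C3 is doubly bonded to N12, which bears a methyl group; C3 also bears an amino group and is singly bonded to C1. C1 has four different partners: C3, a methyl group, an amino group and N8. N8 is the nitrogen of a methylamino group, with one hydrogen and one methyl group. Of the fourteen hydrogens, nine sit on the three methyl carbons and five on nitrogen.

`C[N:12]1[C:3](N)([NH:8]C)[C:1]1(C)N` is the structure at the end. Two bonds form and one breaks. C1-N8 breaks and N8-C3 forms: the methylamino group moves from one carbon to the next and keeps its hydrogen and its methyl group. C1-N12 forms, and C3-N12 drops to a single bond. The product has a three-membered ring of two carbons and one nitrogen. Its members are C1, C3 and N12. C3 now bears two nitrogen groups outside the ring, the amino group and the methylamino group, and C1 keeps its methyl and amino groups. New at the end is the ring; gone is the double bond between carbon and nitrogen. Formal charges are drawn on neither side. At the saddle point the reacting atoms form a ring of four atoms.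

Read off the drawings, the two reactions are alike in several points. Each turns one molecule into an isomer. In each a group leaves one carbon and ends on the carbon beside it, and in each a three-membered ring is involved. They differ in what moves, a hydrogen atom in the one and a whole methylamino group in the other. They differ in the direction of the ring change: the ether opens its three-membered ring, the open chain closes one. They differ in the elements too, oxygen against nitrogen, and in the formal charges, drawn for the ether's product alone.

Set side by side by the atoms involved, in the first reaction a hydrogen is among the atoms whose bonds form or break, in the second reaction none is; both start from one molecule and end as one.

The level is ωB97M-V/def2-TZVP on geometries from B3LYP-D3(BJ)/def2-SVP in the gas phase throughout; each barrier is counted from the minimum at the reactant end of the path. Temperature 298.15 K; zero-point and thermal terms from a frequency calculation at B3LYP-D3(BJ)/def2-SVP. For the first reaction, in kcal/mol: 59.2 in electronic energy, 55.5 with zero-point energy, 55.6 as an enthalpy, 55.3 as a free energy (harmonic, 1 atm), 55.3 as a free energy (low modes after Grimme, 1 M). The barrier of the second reaction, kind by kind, in kcal/mol: 63.3 (electronic energy), 60.6 (with zero-point energy), 60.4 (enthalpy), 60.9 (free energy, harmonic, 1 atm), 60.7 (free energy, low modes after Grimme, 1 M). Moving the standard state from 1 atm to 1 M leaves both free-energy barriers as they are: in each reaction one species goes in and one saddle point comes out. The low modes' treatment after Grimme moves the first reaction's barrier by 0.0 and the second's by -0.2 kcal/mol in the last step, apart from the standard state.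

For the hydrogen shift with ring opening and the methylamino shift with ring closure, the calculation finds that the second reaction's barrier is the higher in both: by 4.1 kcal/mol in electronic energy and by 5.4 kcal/mol in free energy (low modes after Grimme, 1 M), a gap wider by 1.3 kcal/mol. H7 goes from the carbon C7 to the carbon C6, and the first reaction's zero-point step, -3.7 kcal/mol, lies between the first and the last tenth of the 830 reactions from one molecule, where a hydrogen goes from carbon to carbon: median -3.7, first and last tenth -5.2 and -2.7 kcal/mol. Carbon and nitrogen alone make up the reacting atoms C1, N8, C3 and N12, and among the 2,894 reactions from one molecule with no hydrogen among the atoms whose bonds form or break, whose changing bonds close a ring of four, the zero-point step has a median of -1.9 and its first and last tenth at -3.3 and -0.8 kcal/mol: the second reaction's, -2.7 kcal/mol, lies between these two tenths. Hydrogen shift and methylamino shift come next side by side: adding zero-point energy moves the first reaction's barrier by -3.7 and the second reaction's by -2.7 kcal/mol: the first reaction's step is the lower by 1.0 kcal/mol. With C7-H7 among the bonds that break, the first reaction has ten modes above 2,500 cm-1 in the reactant and nine at the saddle point; the second has fourteen and fourteen; in both the first count equals the number of bonds to hydrogen atoms. Across the ether's ten and the open chain's fourteen bonds to hydrogen, of the two zero-point steps the modes above 2,500 cm-1 give -4.3 in the first reaction and -0.8 kcal/mol in the second, 3.5 kcal/mol apart, the lower in the first reaction; all other modes together give +0.6 in the first and -1.9 kcal/mol in the second. Other pairs of a hydrogen shift and a skeletal shift were set side by side in the same manner: as in 79 of 100 pairs of this kind, the reaction with a hydrogen among the atoms whose bonds form or break has the lower zero-point step. The modes above 2,500 cm-1 are the stretches of the bonds to hydrogen; in the first reaction the hydrogen whose bond breaks has no such stretch at the saddle point, and that stretch's zero-point energy comes off the barrier.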